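I start from the drawing: `F[B-:7](F)([CH2:1][CH:4]=[CH2:3])[N+:8](Cc1ccccc1)=[CH2:9]>>F[B:7](F)[N:8](Cc1ccccc1)[CH2:9][CH2:3][CH:4]=[CH2:1]`. B7 carries two fluorines, the allyl group through C1, and N8. N8 carries the benzyl group and, by a double bond, the methylene carbon C9. B7 has the formal minus charge and N8 the formal plus charge. In the allyl group, C1 is joined to C4, and C4 is double-bonded to the terminal carbon C3. In the product, C3-C9 is a new bond and C1-B7 is lost. C4-C1 rises to a double bond. C3-C4 drops to a single bond, and N8-C9 drops to a single bond. The step drawn here, read from left to right, is a transfer of the allyl group from boron to the imine carbon within the adduct of an allylborane with an imine, over a ring of six, giving an aminoborane. At the saddle point, the ring of reacting atoms is a boat.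

How high is the barrier? How many correct numbers can this one saddle point carry? I fix my convention now. Here the level is ωB97M-V/def2-TZVP//B3LYP-D3(BJ)/def2-SVP in the gas phase, energies are told in electronic energy and a barrier is measured from the reactant at its lowest located minimum, save where something else is named.

I begin with the bare electronic energy. The calculation finds a barrier that comes to 17.0 kcal/mol in electronic energy above the reactant at its lowest located minimum at ωB97M-V/def2-TZVP//B3LYP-D3(BJ)/def2-SVP in the gas phase. Adding zero-point energy, I get a barrier that comes to 17.0 kcal/mol in electronic energy with zero-point energy above the reactant at its lowest located minimum at ωB97M-V/def2-TZVP//B3LYP-D3(BJ)/def2-SVP in the gas phase. Enthalpy comes next, and it brings a barrier that comes to 16.3 kcal/mol in enthalpy above the reactant at its lowest located minimum at ωB97M-V/def2-TZVP//B3LYP-D3(BJ)/def2-SVP in the gas phase. Then I turn to free energy, and the harmonic treatment brings a barrier that comes to 18.0 kcal/mol in free energy (harmonic, 1 atm) above the reactant at its lowest located minimum at ωB97M-V/def2-TZVP//B3LYP-D3(BJ)/def2-SVP in the gas phase. With the low modes treated after Grimme, I have a barrier that comes to 17.8 kcal/mol in free energy (low modes after Grimme, 1 atm) above the reactant at its lowest located minimum at ωB97M-V/def2-TZVP//B3LYP-D3(BJ)/def2-SVP in the gas phase.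

A standard state is the agreed concentration of each dissolved species, to which its free energy is referred. I change the standard state and keep the harmonic treatment, which leaves me with a barrier that comes to 18.0 kcal/mol in free energy (harmonic, 1 M) above the reactant at its lowest located minimum at ωB97M-V/def2-TZVP//B3LYP-D3(BJ)/def2-SVP in the gas phase. With the Grimme treatment again, I write down a barrier that comes to 17.8 kcal/mol in free energy (low modes after Grimme, 1 M) above the reactant at its lowest located minimum at ωB97M-V/def2-TZVP//B3LYP-D3(BJ)/def2-SVP in the gas phase.

From where do I count? The path has a minimum of its own at the reactant end. I take that as my new zero and return to electronic energy. The computed saddle point then stands at a barrier that comes to 14.7 kcal/mol in electronic energy above the minimum at the reactant end of the path at ωB97M-V/def2-TZVP//B3LYP-D3(BJ)/def2-SVP in the gas phase.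

Where does the step lead? The step has a reaction energy of -25.3 kcal/mol in electronic energy between the minima at the two ends of the path at B3LYP-D3(BJ)/def2-SVP in the gas phase. It also has a reaction energy of -25.7 kcal/mol in electronic energy between the minima at the two ends of the path at ωB97M-V/def2-TZVP//B3LYP-D3(BJ)/def2-SVP in the gas phase.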